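`F[C@@H:1]1[CH2:3][C:4](c2ccccc2)=[N:8]1`

C3-C1, C3-C4, N8-C1 and C4-N8 are the four bonds to track in `F[C@@H:1]1[CH2:3][C:4](c2ccccc2)=[N:8]1>>F/[CH:1]=[N:8]\[C:4](c1ccccc1)=[CH2:3]`.

As drawn, from left to right, this step is a four-electron ring opening of a 1-azetine.

The reactant, `F[C@@H:1]1[CH2:3][C:4](c2ccccc2)=[N:8]1`, is one neutral molecule with a four-membered ring, and going round that ring the atoms are C1, C3, C4 and N8. C1 lies between C3 and N8. It carries one fluorine and one hydrogen, and with four different neighbours it is the stereocentre of the molecule, drawn with a defined configuration. C3 is a methylene carbon with two hydrogens, joined by single bonds to C1 and C4. C4 carries a phenyl group and no hydrogen; it has a single bond to C3 and a double bond to N8. N8 bears no hydrogen and no substituent, and its two neighbours are C4 and C1. There is no formal charge anywhere. Both sides of the arrow hold the same atoms, and no partner comes in or leaves.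

Now the changes. C3-C1 breaks, and this is the one bond that is lost outright. No bond forms between atoms that were unbonded in the reactant; the other three bonds are there on both sides and change their order. C3-C4 rises to a double bond. N8-C1 rises to a double bond. C4-N8 drops to a single bond. None of the bonds of the phenyl group is on this list.

What is new in the product, `[CH2:3]=[C:4](/[N:8]=[CH:1]\F)c1ccccc1`, is an open chain in place of the four-membered ring, running C1, N8, C4, C3 with a double bond at each end. C1 has lost its stereocentre, and C3 is now a terminal methylene end.

In this class one molecule passes through the saddle point; level, geometries and harmonic frequencies: B3LYP-D3(BJ)/def2-SVP; an ideal gas, 298.15 K, 1 atm; barriers count from the reactant at its lowest located minimum.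

Added here are the changes in zero-point energy and thermal enthalpy and the entropy term, which is minus the temperature times the change in entropy.

This reaction's barrier: 41.0 kcal/mol in electronic energy, 39.1 kcal/mol in free energy; the correction is -1.9 kcal/mol.

Over 329 counted reactions of the class: a median of -1.6 kcal/mol, -2.4 kcal/mol to -1.1 kcal/mol for four in five; here it lies inside that range.

A margin of 0.8 kcal/mol around the electronic barrier less 1.6 kcal/mol took in at least four in five of these reactions: keep it for a further reaction.

For this reaction the median correction gives 39.4 kcal/mol, the computed barrier 39.1 kcal/mol: a gap of 0.3 kcal/mol, inside the margin.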